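`CCC=[C:4]=[O:8].O=[C:1]=[CH:5]Cl`

Student: What happens to the atoms of these two ketenes in this step?

Tutor: Here an ethyl group sits on the carbon next to C4, and a chlorine sits on C5: `CCC=[C:4]=[O:8].O=[C:1]=[CH:5]Cl>>CC/C=[C:4]1\[O:8][C:1](=O)[C@H:5]1Cl`. As drawn, from left to right, this step is a [2+2] cycloaddition of two ketenes to a 4-alkylidene beta-lactone (the diketene type). On the left, the ketene `CCC=[C:4]=[O:8]` has C4 as its central carbon, double-bonded to O8. Its partner, the ketene `O=[C:1]=[CH:5]Cl`, has C1 as its central carbon, double-bonded to C5, which also bears a hydrogen. The product `CC/C=[C:4]1\[O:8][C:1](=O)[C@H:5]1Cl` contains a four-membered ring with one oxygen in it. Two bonds form: C5-C4 and C1-O8. C5-C1 drops to a single bond, and C4-O8 drops to a single bond. In the product, C1 is a carbonyl carbon, C4 carries an exocyclic double bond to the carbon with the ethyl group, and C5 is a stereocentre holding the chlorine and the hydrogen.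

Only the level of the energy changes: the geometries are those of B3LYP-D3(BJ)/def2-SVP; reaction energies are differences between the separate, relaxed molecules of the two sides; electronic energies in the gas phase are used throughout. At B3LYP-D3(BJ)/def2-SVP this step's reaction energy is -34.2 kcal/mol; at B3LYP-D3(BJ)/def2-TZVP it is -28.3 kcal/mol, a shift of +5.9 kcal/mol. Within the class, over 134 counted steps, the median shift is +6.4 kcal/mol, with eight of ten between +5.9 kcal/mol and +7.2 kcal/mol; this step, not one of those counted, lies at the lower end of that span. With a further step of this class in hand, the class's rule gives its reaction energy at B3LYP-D3(BJ)/def2-TZVP as the one at B3LYP-D3(BJ)/def2-SVP plus 6.4 kcal/mol, allowing 0.8 kcal/mol (how far the span above reaches from its median); the margin tells how well the one level can stand in for the other in this class, not how accurate either is. On this step: -34.2 kcal/mol plus 6.4 kcal/mol gives -27.8 kcal/mol, against -28.3 kcal/mol at B3LYP-D3(BJ)/def2-TZVP; 0.5 kcal/mol apart, inside the margin. B3LYP-D3(BJ)/def2-TZVP puts this step's reaction energy too high: on the same geometries ωB97M-V/def2-TZVP gives -34.3 kcal/mol.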